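Study notes on one step, drawn as `CO[NH:5][CH:1]=[C:7](C)C.[CH2:4]=[CH2:9]>>CO/[N:5]=[CH:1]\[C:7](C)(C)[CH2:9][CH3:4]`. The forecaster thought of an ene-type reaction at first sight of these structures. Partner A is `CO[NH:5][CH:1]=[C:7](C)C`, which bears C1, H5, N5 and C7, and partner B is `[CH2:4]=[CH2:9]`, which bears C4 and C9.

Reading the drawing: N5 carries the methoxy group and H5, C1 is doubly bonded to C7, and C7 carries two methyl groups. Partner B is simply the two methylene carbons C4 and C9. Two bonds form, C7-C9 and C4-H5, and N5-H5 breaks. C1-N5 rises to a double bond, C7-C1 drops to a single bond and C9-C4 drops to a single bond. At the transition state H5, N5, C1, C7, C9 and C4 make a ring of six atoms.

The forecaster reasoned that an unactivated partner B would give C7-C9 little help. It reasoned that the nitrogen lone pair would push density toward C7. The forecaster judged that the two methyl groups on C7 would make a quaternary carbon there at some cost. The forecaster thought that the methoxy group would make the new carbon-nitrogen double bond a stable end for the step. A hydrogen leaving nitrogen should move more easily than one leaving carbon, and the forecaster thought that this would partly make up for the plain alkene. The forecaster expected a barrier above that of a typical activated ene reaction and below that of a pure hydrocarbon case. For the geometry the forecaster pictured the hydrogen roughly midway between N5 and C4. The forecaster assumed that C7-C9 would be only partly formed. The forecaster concluded that the transition state would be central.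

Now the calculation. The path runs in one stage. For the energies, barriers are counted from the complex of the two partners; unless something else is named they are given in electronic energy, in the gas phase, at B3LYP-D3(BJ)/def2-SVP. The calculation gives a 26.7 kcal/mol barrier in electronic energy above the complex of the two partners at B3LYP-D3(BJ)/def2-SVP in the gas phase. The blind forecast of 32.0 kcal/mol for the barrier in electronic energy above the complex of the two partners at B3LYP-D3(BJ)/def2-SVP in the gas phase lies 5.3 kcal/mol over the calculated value. Past the saddle point the path ends with a reaction energy of -33.6 kcal/mol in electronic energy between the minima at the two ends of the path at B3LYP-D3(BJ)/def2-SVP in the gas phase. On what it costs to bend each molecule into place, the electronic distortion energy of partner B at B3LYP-D3(BJ)/def2-SVP in the gas phase, 10.7 kcal/mol, is smaller than that of partner A, 38.9 kcal/mol. Against that cost stands an electronic interaction energy of -26.7 kcal/mol between the two distorted partners at the transition state at B3LYP-D3(BJ)/def2-SVP in the gas phase.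

Bond lengths next. Along the path the calculation has N5-H5 at 1.02 Å at the reactant end of the path and then N5-H5 at 1.31 Å at the transition state. The forecast of 1.30 Å for N5-H5 is 0.01 Å shorter than the calculated value and counts as a hit. For the hydrogen's arrival on carbon the optimised structures have C4-H5 at 1.10 Å at the product end of the path and C4-H5 at 1.39 Å at the transition state. The forecast of 1.45 Å for C4-H5 is 0.06 Å longer than the calculated value and counts as a hit. The carbon-carbon bond in the making stands at C7-C9 at 2.37 Å, against C7-C9 at 1.55 Å at the product end of the path.

Last question: how far has each bond come at the saddle point? By bond order is meant the Wiberg bond order in the IAO basis, by charge the IAO charge. The three bonds to H5 and C9 have N5-H5 with a bond order of 0.45 at the transition state, C4-H5 with a bond order of 0.44 and C7-C9 with a bond order of 0.32. The remaining ring bonds have C1-N5 with a bond order of 1.33, C7-C1 with a bond order of 1.48 and C9-C4 with a bond order of 1.47. In terms of progress, N5-H5 stands at 49% of its change in bond order, C4-H5 stands at 45% of its change in bond order, and C7-C9 stands at 33% of its change in bond order. At the transition state, N5-H5 and C4-H5 are about equally far along. The three forming and breaking bonds have made 42% of their change in bond order on average at the transition state. The blind forecast that the transition state would be central holds: the transition state is central.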